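`CO[C:1]([O:7][CH2:4][C:5](c1ccccc1)=[CH2:9])=[S:2]>>CO[C:1](=[O:7])[S:2][CH2:9][C:5](c1ccccc1)=[CH2:4]`

`CO[C:1]([O:7][CH2:4][C:5](C(C)(C)C)=[CH2:9])=[S:2]>>CO[C:1](=[O:7])[S:2][CH2:9][C:5](C(C)(C)C)=[CH2:4]`

As drawn, from left to right, either reaction is a [3,3] rearrangement of an O-allylic thiono compound to the S-allylic thiolo compound, drawn as one step.

The single change between the two structures is the group on C5: a phenyl ring in the phenyl member, a tert-butyl group in the tert-butyl member. The rest of the two reactants is the same. C1 is a thiocarbonyl carbon: it carries a methoxy group, a double bond to S2 and a single bond to O7. O7 is joined to the methylene carbon C4, C4 is joined to C5, and C5 carries a double bond to the end methylene carbon C9. In both reactions S2-C9 forms and O7-C4 breaks. In the same step, C1-O7 rises to a double bond, S2-C1 drops to a single bond, C4-C5 rises to a double bond and C5-C9 drops to a single bond. The atoms C1, S2, C9, C5, C4 and O7 make up the ring of six atoms. The varied group sits on C5, the middle carbon of the allyl unit, which neither gains nor loses a neighbouring atom. C5 stands next to C4, which loses its bond to oxygen, and next to C9, which gains its bond to sulfur. Each product is an isomer of its reactant: C1 is now a carbonyl carbon, sulfur carries the allyl unit, and C4 is the end methylene carbon.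

Both levels are asked on one set of geometries, optimised at B3LYP-D3(BJ)/def2-SVP; for either member a barrier is the height above the reactant at its lowest located minimum; the numbers compared are electronic energies in the gas phase; two barriers that lie 1.0 kcal/mol or less apart count as too close to call.

At B3LYP-D3(BJ)/def2-SVP, the phenyl member has a barrier of 23.7 kcal/mol and the tert-butyl member one of 25.9 kcal/mol; between the two lies a gap of 2.2 kcal/mol, the phenyl member being the lower.

At B3LYP-D3(BJ)/def2-TZVP the calculation gives 22.8 kcal/mol for the phenyl member and 24.8 kcal/mol for the tert-butyl member: the phenyl member has the lower one, by 2.0 kcal/mol.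

The barriers move by -0.9 kcal/mol for the phenyl member and by -1.1 kcal/mol for the tert-butyl member between B3LYP-D3(BJ)/def2-SVP and B3LYP-D3(BJ)/def2-TZVP; the tert-butyl member's barrier less the phenyl member's makes a gap of +2.2 kcal/mol before the change and of +2.0 kcal/mol after, a move of 0.2 kcal/mol.

For the 143 pairs counted in this class, which 121 reactions make up, a gap moves by 0.3 kcal/mol in the median where a barrier moves by 1.4 kcal/mol (sizes alone), and by 0.8 kcal/mol or less in eight pairs of ten; where the gap is called at B3LYP-D3(BJ)/def2-SVP, in 79 pairs, the order holds at B3LYP-D3(BJ)/def2-TZVP in 63, turns in none and is too close to call in 16; this pair is one of those counted.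

If a further pair of this class is in question, take the gap at B3LYP-D3(BJ)/def2-SVP as the estimate of the gap at B3LYP-D3(BJ)/def2-TZVP, usually to within 0.8 kcal/mol; against a gap's 0.3 kcal/mol, a barrier's own median move is 1.4 kcal/mol: twice as much or more; the 0.8 kcal/mol comes from the spread of the gaps' moves and holds nothing of the error of either level.

This pair's gap moves by 0.2 kcal/mol, within the 0.8 kcal/mol that eight of ten keep; the order of the two holds, with the phenyl member the lower at B3LYP-D3(BJ)/def2-SVP as at B3LYP-D3(BJ)/def2-TZVP.

How often such an estimate holds was counted on some computed cases of the class; for further cases it may hold less often.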